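`CCC(=O)C[N+:6]([B-:7](F)(F)[CH2:1][CH:9]=[CH2:2])=[CH2:4]>>CCC(=O)C[N:6]([B:7](F)F)[CH2:4][CH2:2][CH:9]=[CH2:1]`

`COCC[N+:6]([B-:7](F)(F)[CH2:1][CH:9]=[CH2:2])=[CH2:4]>>COCC[N:6]([B:7](F)F)[CH2:4][CH2:2][CH:9]=[CH2:1]`

Each of the two reactions drawn here, read from left to right, is a transfer of the allyl group from boron to the imine carbon within the adduct of an allylborane with an imine, over a ring of six, giving an aminoborane.

The single change between the two structures is the group on the methylene carbon attached to N6: the propanoyl member has a propanoyl group there, and the methoxymethyl member has a methoxymethyl group. Everything else in the two reactants is the same. N6 is joined to B7 and, by a double bond, to the terminal methylene carbon C4, and it bears a formal positive charge. B7 bears a formal negative charge, two fluorine atoms and an allyl group attached through C1, with C9 next to C1 and C2 at the alkene end. In both reactions the new bond C2-C4 forms and C1-B7 breaks. C2-C9 drops to a single bond, N6-C4 drops to a single bond, and C9-C1 rises to a double bond. The methylene carbon that carries the changed group lies between that group and N6, and no bond to N6 forms or breaks. Each product is a neutral aminoborane: N6 carries the difluoroboryl group at B7, the unchanged side chain with its propanoyl or methoxymethyl group, and a chain of four carbons running C4, C2, C9, C1.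

One set of geometries, from B3LYP-D3(BJ)/def2-SVP, serves both kinds of energy, and the harmonic frequencies come from there too; a gap is called only where it is larger than 1.0 kcal/mol; the two barriers have the same kind of zero: the reactant at its lowest located minimum; the numbers compared are barriers at B3LYP-D3(BJ)/def2-SVP in the gas phase; the free energies are for 298.15 K, each molecule taken as an ideal gas at 1 atm.

In electronic energy the barrier is 11.6 kcal/mol for the propanoyl member and 11.4 kcal/mol for the methoxymethyl member: 0.2 kcal/mol apart, and so too close to call.

The barriers in free energy are 12.7 kcal/mol for the propanoyl member and 14.2 kcal/mol for the methoxymethyl member: the propanoyl member has the lower barrier, by 1.5 kcal/mol.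

With the change of the kind of energy the propanoyl member's barrier moves by +1.1 kcal/mol and the methoxymethyl member's by +2.8 kcal/mol: the gap (the methoxymethyl member's barrier less the propanoyl member's) goes from -0.2 kcal/mol to +1.5 kcal/mol and so moves by 1.7 kcal/mol.

Across 101 counted pairs of 97 reactions in this class, the same change of the kind of energy moves a barrier by 1.6 kcal/mol in the median and a pair's gap by 0.3 kcal/mol, sizes without sign; eight of ten gaps move by 0.7 kcal/mol or less; among the 71 pairs with a called gap in electronic energy the order is the same in free energy for 64, the other way round for none and too close to call for 7; this pair is one of those counted.

If a further pair of this class is in question, the gap in free energy is usually found within 0.7 kcal/mol of the gap in electronic energy; against a gap's 0.3 kcal/mol, a barrier's own median move is 1.6 kcal/mol: twice as much or more; none of these numbers says how accurate the harmonic treatment is.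

This pair's own move of the gap, 1.7 kcal/mol, lies beyond the 0.7 kcal/mol that covers eight cases of ten; the order of the two is too close to call in electronic energy and called in free energy, with the propanoyl member the lower.

How often such an estimate holds was counted on some computed cases of the class; for further cases it may hold less often.

The members are compared by their boat transition states, and the chair ones are left out.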